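The question is which bonds change when two ketenes combine as drawn, and how high the barrier of that step is.

In `C[CH:3]=[C:5]=O.FC(F)(F)C=[C:1]=[O:4]>>C[C@@H:3]1[C:5](=O)[O:4]/[C:1]1=C\C(F)(F)F`, C3 carries a methyl group and one hydrogen, and C5 next to it is the central carbon of the ketene `CC=C=O`, with an oxygen doubly bonded to it. In the other ketene, `[O:4]=[C:1]=CC(F)(F)F`, C1 is the central carbon and O4 is its oxygen, and the carbon next to C1 carries one hydrogen and the trifluoromethyl group. The methyl group therefore stands directly on a labelled atom, while the trifluoromethyl group stands one atom away from C1.

Each ketene offers two adjacent double bonds, a carbon-carbon one and a carbon-oxygen one. Which of them does each ketene use? The product `C[C@@H:3]1[C:5](=O)[O:4]/[C:1]1=C\C(F)(F)F` answers this. It holds a ring of four atoms: C3 is joined to C5, C5 to O4, O4 to C1, and C1 back to C3. At C5 a second oxygen stays outside the ring as a carbonyl group, so the methyl-bearing ketene has given up its carbon-carbon double bond and kept its carbon-oxygen one. At C1 the exocyclic double bond to the carbon with the trifluoromethyl group is still there, so the other ketene has kept its carbon-carbon double bond and given up its carbon-oxygen one. The two ketenes thus use different double bonds. C5, its carbonyl oxygen and O4 make up an ester group within the ring, and O4 is also bonded to C1, a carbon of the remaining double bond. C3 ends up with four different groups: methyl, hydrogen, C5 and C1. It is a stereocentre in the product as drawn. All of this happens in the same step, over one saddle point.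

Each number in a solvent rests on single points at the gas-phase geometries, in electronic energy at B3LYP-D3(BJ)/def2-SVP, and is set against the gas phase; the barrier is counted from the complex of the two partners; up to 0.5 kcal/mol counts as about the same. The calculation finds for this step a barrier of 17.6 kcal/mol in the gas phase. The conductor-like model lowers the barrier by 9.6 kcal/mol in acetonitrile and lowers it by 5.1 kcal/mol in toluene. SMD lowers the barrier by 9.9 kcal/mol in acetonitrile and lowers it by 4.6 kcal/mol in toluene. Which of the two continuum models is used, the conductor-like one or SMD, moves the barrier by no more than 0.5 kcal/mol for either solvent. The charges are IAO charges. The labelled atoms are C3 and C5, the two ketene carbons of `C[CH:3]=[C:5]=O`, and C1 and O4, the central carbon and the oxygen of `[O:4]=[C:1]=CC(F)(F)F`; at them C3-C1 and C5-O4 form, while C3-C5 and C1-O4 each drop to a single bond. Signs aside, the labelled atoms bear about as much charge at the transition state as at the reactant end of the path. Take 100 steps computed alike whose labelled atoms bear about as much charge, signs aside, at the transition state: acetonitrile in the conductor-like model lowers the barrier in 51 of them, leaves it about the same in 33 and raises it in 16; this step is among the 51 with the lower barrier; in SMD acetonitrile lowers this step's barrier.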